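`C[CH:7]=[C:2]=O.COC(OC)[CH:3]=[O:5]>>COC(OC)[C@@H:3]1[C@H:7](C)[C:2](=O)[O:5]1`

`C[CH:7]=[C:2]=O.Fc1cc(F)cc([CH:3]=[O:5])c1>>C[C@H:7]1[C:2](=O)[O:5][C@H:3]1c1cc(F)cc(F)c1`

Taken from left to right as drawn, the one reaction is a [2+2] cycloaddition of a ketene with a carbonyl compound to a beta-lactone and so is the other.

One change separates the two reactions: the group on C3 is dimethoxymethyl in the dimethoxymethyl member and 3,5-difluorophenyl in the 3,5-difluorophenyl member. The left-hand side of each holds two molecules: a methyl-bearing ketene, with C7 double-bonded to C2, and an aldehyde, with C3 double-bonded to O5. The right-hand side holds one molecule, a beta-lactone, whose four-membered ring is made of C3, C7, C2 and O5. The new bonds are the same two in both members: C7-C3 forms between the ketene and the aldehyde, and C2-O5 closes the ring. C7-C2 drops to a single bond, and C3-O5 drops to a single bond. The changed group sits directly on C3, an atom whose bonds change: on the left it is attached to the aldehyde carbon, on the right to the ring carbon between O5 and C7. In the dimethoxymethyl member, C3 carries a carbon bearing two methoxy groups and a hydrogen. In the 3,5-difluorophenyl member, C3 carries a benzene ring, with the two fluorines on the ring positions meta to the point of attachment.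

The four reaction energies are electronic energies, computed for the gas phase; reaction energies are ranked with their signs, the more negative being the lower, and not ranked at 1.0 kcal/mol or less apart; the same structures, those optimised at B3LYP-D3(BJ)/def2-SVP, are used at both levels; either member's reaction energy is a difference between the separate, relaxed molecules of the two sides: right-hand side less left-hand side.

The dimethoxymethyl member has a reaction energy of -38.3 kcal/mol at B3LYP-D3(BJ)/def2-SVP, the 3,5-difluorophenyl member one of -30.7 kcal/mol, so that the dimethoxymethyl member lies 7.6 kcal/mol lower.

Taken at ωB97M-V/def2-TZVP, the reaction energy is -37.9 kcal/mol in the dimethoxymethyl member's case and -32.5 kcal/mol in the 3,5-difluorophenyl member's; the difference comes to 5.4 kcal/mol, and the lower value belongs to the dimethoxymethyl member.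

The 3,5-difluorophenyl member's reaction energy less the dimethoxymethyl member's equals the energy of an exchange on paper, in which the 3,5-difluorophenyl member's reaction runs forwards and the dimethoxymethyl member's backwards.

The step from B3LYP-D3(BJ)/def2-SVP to ωB97M-V/def2-TZVP changes the reaction energy of the dimethoxymethyl member by +0.4 kcal/mol and that of the 3,5-difluorophenyl member by -1.8 kcal/mol; the difference reads +7.6 kcal/mol at B3LYP-D3(BJ)/def2-SVP and +5.4 kcal/mol at ωB97M-V/def2-TZVP and so changes by 2.2 kcal/mol.

From 357 reactions of this class 461 pairs were formed and counted: the median sizes are 0.8 kcal/mol for the shift of a reaction energy and 0.4 kcal/mol for the change of a difference; in eight pairs out of ten the change stays at 0.9 kcal/mol or less; for the 393 pairs that can be ranked at B3LYP-D3(BJ)/def2-SVP, the ranking at ωB97M-V/def2-TZVP is the same in 382, reversed in none and too close to call in 11; that count includes this pair.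

If the pair is a new one of this class, estimate the difference at ωB97M-V/def2-TZVP by the one at B3LYP-D3(BJ)/def2-SVP; eight times out of ten the two lie within 0.9 kcal/mol; of the 393 ranked pairs the ranking survives in 382; the 0.4 kcal/mol of a difference compares with 0.8 kcal/mol for a reaction energy on its own: at least double; the counts compare one setting with the other and give no verdict on either level.

This pair: a change of 2.2 kcal/mol in the difference, outside the 0.9 kcal/mol that covers eight pairs in ten; and the dimethoxymethyl member keeps the lower reaction energy from B3LYP-D3(BJ)/def2-SVP to ωB97M-V/def2-TZVP.

How often such an estimate holds was counted on some computed cases of the class; for further cases it may hold less often.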